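Let us begin with the bonds, and you can follow them by their labels. The two starting molecules are `O=[C:1]=[CH:5]F` and `C[C:9]1=[CH:6]C1`. In the first, C1 is the central carbon, doubly bonded to oxygen on one side and to C5 on the other, and C5 carries the fluorine. In the second, C9 and C6 share the double bond of a three-membered ring, and C9 carries the methyl group. Two new carbon-carbon bonds join the pair, so a four-membered ring closes onto the three-membered one. While that happens, C5-C1 drops to a single bond, and the ring double bond between C6 and C9 drops to a single bond too.

Where is the fork? It lies in which end meets which. On path 2, C5-C9 forms and C1-C6 forms, giving `C[C@:9]12C[C@H:6]1[C:1](=O)[C@@H:5]2F`: the carbon with fluorine ends up next to the carbon with the methyl group. On path 1, C5-C6 forms and C1-C9 forms, giving `C[C@]12C[C@H]1[C@H](F)C2=O`: now the carbonyl carbon sits next to the methyl-bearing carbon. The questions are these. Which of the two new bonds has come further at each transition state? How high is each barrier? And what differs between the two transition states?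

Before you look at bonds and charges, note that the bond orders are of Wiberg's kind, in the IAO basis and the charges are IAO charges, at B3LYP-D3(BJ)/def2-SVP. Take path 2. There C1-C6 stands at 37% of its change in bond order at the transition state of path 2, while C5-C9 stands at 13% of its change in bond order. As for the sequence, C1-C6 is further along than C5-C9 at the transition state of path 2. Now path 1. Here C1-C9 stands at 50% of its change in bond order at the transition state of path 1, and C5-C6 stands at 15% of its change in bond order. Again you can ask about the sequence, and at the transition state of path 1, C1-C9 is further along than C5-C6. In both cases it is the bond to C1 that you have just met in that role. Where along the way do these saddle points lie? In the calculation, the transition state is early in both paths.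

Now the energies, and a convention comes with them: unless something else is named, an energy here is an electronic energy at ωB97M-V/def2-TZVP on geometries from B3LYP-D3(BJ)/def2-SVP in the gas phase, and a barrier is counted from the separated molecules. Do the two products differ in energy? According to the calculation, the reaction energy in electronic energy between the separate, relaxed molecules of the two sides at ωB97M-V/def2-TZVP//B3LYP-D3(BJ)/def2-SVP in the gas phase on path 1, -66.4 kcal/mol, and that on path 2, -66.4 kcal/mol, are about the same. And the barriers? The computed result is that going from path 1 to path 2 lowers the barrier in electronic energy above the separated molecules at ωB97M-V/def2-TZVP//B3LYP-D3(BJ)/def2-SVP in the gas phase by 3.5 kcal/mol, from 9.1 kcal/mol to 5.6 kcal/mol. The verdict: path 2 is favoured over path 1, of the paths computed.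

What sets the two transition states apart? Look at the charges on the atoms of the fluorinated partner, one at a time. For the carbon with fluorine, the charge on C5 at the transition state of path 1, 0.00 e, and that at the transition state of path 2, 0.00 e, are about the same. For the central carbon, the charge on C1 at the transition state of path 1, 0.26 e, is more negative than that at the transition state of path 2, 0.31 e. On the ring partner, path 2 shows -0.15 e on C6 at the transition state of path 2 and 0.10 e on C9. Path 1 shows 0.04 e on C9 at the transition state of path 1 and -0.04 e on C6. Does the charge on C1 go along with the barrier here? In this pair the lower barrier in electronic energy above the separated molecules at ωB97M-V/def2-TZVP//B3LYP-D3(BJ)/def2-SVP in the gas phase goes with the more positive charge on C1 at the transition state.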